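A student asks: which does this ketene and aldehyde pair reach over the lower barrier, the trans lactone or the cis lactone?

Let us start with what the drawings tell us, before any energy comes in. The ketene `C[CH:8]=[C:9]=O` has a methyl group and one hydrogen on C8. C8 is doubly bonded to C9, and C9 carries a doubly bonded oxygen and nothing else. The aldehyde `Fc1ccc([CH:2]=[O:5])cc1` has its carbon C2 doubly bonded to O5, with one hydrogen on C2 and a benzene ring beside it. That ring bears a fluorine atom at the position opposite C2.

Now write out the change: `C[CH:8]=[C:9]=O.Fc1ccc([CH:2]=[O:5])cc1>>C[C@@H:8]1[C:9](=O)[O:5][C@H:2]1c1ccc(F)cc1`. Two bonds form, C8-C2 and C9-O5. C8-C9 drops to a single bond, and C2-O5 drops to a single bond. The product is a lactone with a four-membered ring. Going round that ring we meet C8, C9, O5 and C2. C9 keeps its outer oxygen as the carbonyl group of the lactone. C8 and C2 end up as neighbours, each with a hydrogen and its own substituent, the methyl group on C8 and the fluorophenyl group on C2.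

Here is the fork: the same bonds form on both routes, and two products are possible. The methyl and fluorophenyl groups stand on opposite sides of the ring in the trans lactone `C[C@@H]1C(=O)O[C@H]1c1ccc(F)cc1` and on the same side in the cis lactone `C[C@@H]1C(=O)O[C@@H]1c1ccc(F)cc1`. We will call the routes the trans lactone path and the cis lactone path.

Consider now what a forecaster expected from the structures alone. The forecaster reasoned that the methyl group would tuck over the aldehyde as the ketene approached. The methyl and aryl groups would then share one side of the forming ring, and the cis lactone would result. The forecaster argued that the aryl ring would make an attractive contact in this approach. It thought that this contact would be lost on the trans approach. The forecaster expected that the cis lactone path would have the lower barrier. The forecaster also guessed a figure for the gap, and it reasoned that weak contacts would decide it.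

The level is ωB97M-V/def2-TZVP//B3LYP-D3(BJ)/def2-SVP in the gas phase and the energies are given in electronic energy, unless something else is named; a barrier is counted from the separated molecules. On the order of the two paths, the blind forecast that the cis lactone path would have the lower barrier does not hold: the barrier in electronic energy above the separated molecules at ωB97M-V/def2-TZVP//B3LYP-D3(BJ)/def2-SVP in the gas phase on the cis lactone path, 24.5 kcal/mol, is higher than that on the trans lactone path, 22.1 kcal/mol. The blind forecast of 1.2 kcal/mol for the gap by which the cis lactone path would lie below the other, both barriers taken in electronic energy above the separated molecules at ωB97M-V/def2-TZVP//B3LYP-D3(BJ)/def2-SVP in the gas phase, came out 3.6 kcal/mol too large.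

Stated for the calculation alone, the barrier in electronic energy above the separated molecules at ωB97M-V/def2-TZVP//B3LYP-D3(BJ)/def2-SVP in the gas phase of the cis lactone path lies 2.4 kcal/mol above that of the trans lactone path. The trans lactone path is favoured over the cis lactone path, of the paths computed. Beside these, the barrier in electronic energy above the separated molecules at B3LYP-D3(BJ)/def2-SVP in the gas phase on the trans lactone path, 15.4 kcal/mol, is lower than that on the cis lactone path, 18.5 kcal/mol.

And the two lactones as end points? The reaction energy in electronic energy between the separate, relaxed molecules of the two sides at ωB97M-V/def2-TZVP//B3LYP-D3(BJ)/def2-SVP in the gas phase on the trans lactone path, -30.9 kcal/mol, and that on the cis lactone path, -31.0 kcal/mol, are about the same.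

Next we turn to the two transition states, one bond and one atom at a time. By bond order is meant the Wiberg bond order in the IAO basis, by charge the IAO charge, at B3LYP-D3(BJ)/def2-SVP. Take the two forming bonds on each path. At the transition state of the trans lactone path, C8-C2 is less advanced than C9-O5. At the transition state of the cis lactone path, C9-O5 is further along than C8-C2. The share of its change in bond order that C9-O5 has made at the transition state of the trans lactone path, 59%, is larger than that at the transition state of the cis lactone path, 52%. The two paths are about the same in the share of its change in bond order that C8-C2 has made and the charge on C9, all at the transition state.

Now the charges on the other three reacting atoms, C8, C2 and O5. At the two carbons, the charge on C8 at the transition state of the trans lactone path, -0.29 e, is more negative than that at the transition state of the cis lactone path, -0.26 e, and the charge on C2 at the transition state of the trans lactone path, 0.17 e, is more negative than that at the transition state of the cis lactone path, 0.20 e. At the oxygen, the charge on O5 at the transition state of the cis lactone path, -0.38 e, is more negative than that at the transition state of the trans lactone path, -0.32 e.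

Does the charge on O5 at the transition state go along with the barrier here?

In this pair the lower barrier in electronic energy above the separated molecules at ωB97M-V/def2-TZVP//B3LYP-D3(BJ)/def2-SVP in the gas phase goes with the less negative charge on O5 at the transition state.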